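`C[N:2]1[C:3](=[O:4])[C:8](=O)[C:7](Cl)=[C:1]1c1ccncc1>>C/[N:2]=[C:1](\c1ccncc1)[C:7](Cl)=[C:8]=O.[C-:3]#[O+:4]`

`C[N:2]1[C:3](=[O:4])[C:8](=O)[C:7](Cl)=[C:1]1c1c(F)c(F)c(F)c(F)c1F>>C/[N:2]=[C:1](\c1c(F)c(F)c(F)c(F)c1F)[C:7](Cl)=[C:8]=O.[C-:3]#[O+:4]`

The two reactions shown share their class: either one, taken from left to right as drawn, is a loss of carbon monoxide from a pyrrole-2,3-dione to an imidoylketene.

Common to the 4-pyridyl member and the pentafluorophenyl member is the core of the left-hand side: a five-membered ring of N2, C3, C8, C7 and C1, with a methyl group on N2, carbonyl groups at C3 and C8, a chlorine atom on C7 and a ring double bond between C7 and C1. The right-hand side of each reaction holds two separate molecules. One is an open-chain imidoylketene, whose chain runs from the methyl group through N2, C1, C7 and C8 to the ketene oxygen. The other is carbon monoxide, made of C3 and O4. Two bonds of the ring are gone: N2-C3 and C3-C8. N2-C1 rises to a double bond, the imine link of the imidoylketene. C8-C7 rises to a double bond, part of the ketene unit. C7-C1 drops to a single bond. C3-O4, a double bond on the left-hand side, is a triple bond on the right-hand side. The one group that is changed is the ring bound to C1: 4-pyridyl in one member, pentafluorophenyl in the other. On each side this group stands directly on C1, the atom shared by N2-C1 and C7-C1. On the left-hand side, C1 is a ring atom next to N2, which carries the N2-C3 bond that breaks; on the right-hand side, C1 is the imine carbon.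

One definition serves both members: right-hand side less left-hand side, taken between the separate, relaxed molecules of the two sides; the four reaction energies are electronic energies, computed for the gas phase; which member has the lower, that is the more negative, reaction energy is said only for differences above 1.0 kcal/mol; at neither level is a structure relaxed again: reactants and products stand as optimised at B3LYP-D3(BJ)/def2-SVP. The 4-pyridyl member has a reaction energy of 45.8 kcal/mol at B3LYP-D3(BJ)/def2-SVP, the pentafluorophenyl member one of 43.8 kcal/mol; the pentafluorophenyl member's reaction energy is the lower of the two, by 2.0 kcal/mol. At B3LYP-D3(BJ)/def2-TZVP the reaction energy of the 4-pyridyl member is 37.3 kcal/mol and that of the pentafluorophenyl member 35.1 kcal/mol, so that the pentafluorophenyl member lies 2.2 kcal/mol lower. On paper, the pentafluorophenyl member's reaction forwards and the 4-pyridyl member's backwards add up to an exchange, whose energy is the pentafluorophenyl member's reaction energy less the 4-pyridyl member's. The step from B3LYP-D3(BJ)/def2-SVP to B3LYP-D3(BJ)/def2-TZVP changes the reaction energy of the 4-pyridyl member by -8.5 kcal/mol and that of the pentafluorophenyl member by -8.7 kcal/mol; with its sign, the difference is -2.0 kcal/mol before and -2.2 kcal/mol after the change, 0.2 kcal/mol apart. For this class the count runs over 202 pairs, which draw on 139 reactions: a pair's difference changes by a median of 0.3 kcal/mol, against 9.1 kcal/mol for a reaction energy alone, both as sizes; in eight pairs out of ten the change is 0.5 kcal/mol or less; ranking is possible at B3LYP-D3(BJ)/def2-SVP for 150 pairs: at B3LYP-D3(BJ)/def2-TZVP the ranking comes out the same in 143, opposite in none, too close to call in 7; this pair is part of that count. In the case of one more pair from this class, the difference at B3LYP-D3(BJ)/def2-TZVP can be put equal to the one at B3LYP-D3(BJ)/def2-SVP, a rule that is off by 0.5 kcal/mol or less eight times out of ten; the ranking is kept in 143 of 150 ranked pairs; single reaction energies are shifted at least twice as much, 9.1 kcal/mol against 0.3 kcal/mol in the median; what is measured is the change of level, not the error of either level. For this pair the rule is off by 0.2 kcal/mol, a miss within the 0.5 kcal/mol that covers eight pairs in ten; the ranking is the same both times: the pentafluorophenyl member lies lower at B3LYP-D3(BJ)/def2-SVP and at B3LYP-D3(BJ)/def2-TZVP.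

How often such an estimate holds was counted on some computed cases of the class; for further cases it may hold less often.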